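`C/[N:7]=[C:1](\c1ccc(C2CCC2)cc1)[N:5]=[N+:2]=[N-:9]`

Note for later, one small molecule and one saddle point. C1 carries three things: a phenyl ring with a cyclobutyl group para to it, a double bond to N7, and the azide chain through N5. N7 bears a methyl group. Along the chain, N5 is joined to N2, which has the positive formal charge, and N2 is joined to the end atom N9, which has the negative one. The step as drawn: `C/[N:7]=[C:1](\c1ccc(C2CCC2)cc1)[N:5]=[N+:2]=[N-:9]>>C[n:7]1[c:1](-c2ccc(C3CCC3)cc2)[n:5][n:2][n:9]1`.

N7 and N9 start apart on the left and are bonded on the right, so N7-N9 forms, and it is the one bond drawn as new. The methyl group stays on N7 and the aryl group stays on C1. The ring of the product has five atoms, one carbon and four nitrogens.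

The step drawn here, read from left to right, is an azide-tetrazole ring closure.

The saddle point and the minima on both sides were optimised at B3LYP-D3(BJ)/def2-SVP, and every other level is a single point on those geometries. What does each other level do to the barrier of this one saddle point, and in which direction? What barrier stands at each level then? And what happens to the reaction energy?

The convention for these notes: the level is B3LYP-D3(BJ)/def2-SVP in the gas phase and the energies are given in electronic energy, unless something else is named; a barrier is counted from the reactant at its lowest located minimum.

Shifts come first, one functional after another and one basis set after another. Same functional, other basis set: going from B3LYP-D3(BJ)/def2-SVP to B3LYP-D3(BJ)/6-31G(d)//B3LYP-D3(BJ)/def2-SVP, in electronic energy in the gas phase, lowers the barrier, counted from the reactant at its lowest located minimum, by 1.5 kcal/mol.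

The second functional comes with three basis sets. On the first of them, going from B3LYP-D3(BJ)/def2-SVP to M06-2X/6-31G(d)//B3LYP-D3(BJ)/def2-SVP, in electronic energy in the gas phase, raises the barrier, counted from the reactant at its lowest located minimum, by 1.6 kcal/mol. On the second, going from B3LYP-D3(BJ)/def2-SVP to M06-2X/6-311+G(d,p)//B3LYP-D3(BJ)/def2-SVP, in electronic energy in the gas phase, raises the barrier, counted from the reactant at its lowest located minimum, by 2.6 kcal/mol. On the third, going from B3LYP-D3(BJ)/def2-SVP to M06-2X/def2-TZVP//B3LYP-D3(BJ)/def2-SVP, in electronic energy in the gas phase, raises the barrier, counted from the reactant at its lowest located minimum, by 3.7 kcal/mol.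

The third functional has one basis set here: going from B3LYP-D3(BJ)/def2-SVP to ωB97X-D/def2-TZVP//B3LYP-D3(BJ)/def2-SVP, in electronic energy in the gas phase, raises the barrier, counted from the reactant at its lowest located minimum, by 2.1 kcal/mol.

Now the barriers themselves, in the same sequence. The geometry's own level is the starting point, with a barrier of 13.0 kcal/mol in electronic energy above the reactant at its lowest located minimum at B3LYP-D3(BJ)/def2-SVP in the gas phase. The calculation then gives a barrier of 11.5 kcal/mol in electronic energy above the reactant at its lowest located minimum at B3LYP-D3(BJ)/6-31G(d)//B3LYP-D3(BJ)/def2-SVP in the gas phase. The second functional opens with a barrier of 14.6 kcal/mol in electronic energy above the reactant at its lowest located minimum at M06-2X/6-31G(d)//B3LYP-D3(BJ)/def2-SVP in the gas phase. Its next basis set brings a barrier of 15.6 kcal/mol in electronic energy above the reactant at its lowest located minimum at M06-2X/6-311+G(d,p)//B3LYP-D3(BJ)/def2-SVP in the gas phase. Its third comes to a barrier of 16.7 kcal/mol in electronic energy above the reactant at its lowest located minimum at M06-2X/def2-TZVP//B3LYP-D3(BJ)/def2-SVP in the gas phase. The remaining functional has a barrier of 15.1 kcal/mol in electronic energy above the reactant at its lowest located minimum at ωB97X-D/def2-TZVP//B3LYP-D3(BJ)/def2-SVP in the gas phase.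

What separates the two sides of the step? The optimised minima have a reaction energy of -18.2 kcal/mol in electronic energy between the separate, relaxed molecules of the two sides at B3LYP-D3(BJ)/def2-SVP in the gas phase. The single points continue with a reaction energy of -21.0 kcal/mol in electronic energy between the separate, relaxed molecules of the two sides at B3LYP-D3(BJ)/6-31G(d)//B3LYP-D3(BJ)/def2-SVP in the gas phase. The second functional opens with a reaction energy of -24.8 kcal/mol in electronic energy between the separate, relaxed molecules of the two sides at M06-2X/6-31G(d)//B3LYP-D3(BJ)/def2-SVP in the gas phase. Its next basis set brings a reaction energy of -22.0 kcal/mol in electronic energy between the separate, relaxed molecules of the two sides at M06-2X/6-311+G(d,p)//B3LYP-D3(BJ)/def2-SVP in the gas phase. Its third comes to a reaction energy of -21.0 kcal/mol in electronic energy between the separate, relaxed molecules of the two sides at M06-2X/def2-TZVP//B3LYP-D3(BJ)/def2-SVP in the gas phase. The remaining functional has a reaction energy of -22.3 kcal/mol in electronic energy between the separate, relaxed molecules of the two sides at ωB97X-D/def2-TZVP//B3LYP-D3(BJ)/def2-SVP in the gas phase.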